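The structures in `COC(=O)[c:2]1nc[cH:4][n:3][n:6]1.Fc1ccc([C:9]#[CH:1])cc1>>COC(=O)[c:2]1nc[cH:4][c:9](-c2ccc(F)cc2)[cH:1]1.[N:3]#[N:6]` put the ester group on C2, the ring carbon bonded to N6, whereas C4, bonded to N3, bears a hydrogen. Partner A is `COC(=O)[c:2]1nc[cH:4][n:3][n:6]1`, which bears C2, N3, C4 and N6, and partner B is `[CH:1]#[C:9]c1ccc(F)cc1`, which bears C1 and C9. Partner A is a six-membered ring with three nitrogen atoms, and the third of these, bonded to C2, stays in the ring. On partner B, C9 carries the fluorophenyl group and C1 carries a hydrogen. As drawn, from left to right, this step is a Diels-Alder reaction of a triazine or pyridazine with an alkyne in which dinitrogen leaves in the same kinetic step. From the saddle point the path followed at this level leads down to the aromatic ring and dinitrogen and passes the bicyclic adduct's geometry without stopping at a minimum.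

Two bonds form, C2-C1 and C4-C9, and two break, C2-N6 and N3-C4. These breaks release N6 and N3 as `[N:3]#[N:6]`, the companion of `COC(=O)[c:2]1[cH:1][c:9](-c2ccc(F)cc2)[cH:4]cn1`. The bond between N6 and N3 ends as the triple bond of dinitrogen, and C1 and C9, drawn with a triple bond, end as neighbours in the pyridine ring of the product. Four questions are open. What does the saddle point look like, how far has each bond come there, which partner gives electrons, and what does the whole step cost?

The optimised saddle point has C2-C1 at 2.02 Å and C4-C9 at 2.33 Å and C2-N6 at 1.40 Å and N3-C4 at 1.37 Å at the transition state. The breaking bonds start from C2-N6 at 1.33 Å at the reactant end of the path and N3-C4 at 1.33 Å, and the new bonds end at C2-C1 at 1.40 Å at the product end of the path and C4-C9 at 1.40 Å. Bond orders are Wiberg bond orders in the IAO basis and charges are IAO charges, at B3LYP-D3(BJ)/def2-SVP. How do the two new bonds compare in this measure? Here the bond order of C4-C9 at the transition state, 0.26, is smaller than that of C2-C1, 0.42. And the two bonds that break? The bond order of C2-N6 at the transition state, 1.18, is smaller than that of N3-C4, 1.30. Between N6 and N3 the calculation finds an N6-N3 bond order of 1.61 at the transition state, and partner B contributes a C1-C9 bond order of 2.40. Where does this structure lie between the two ends? On average the four forming and breaking bonds stand at 20% of their change in bond order, and the transition state is early. As for the sequence, along the path C2-C1 changes before C2-N6, and along the path N3-C4 lags behind C4-C9. The path runs in two stages through a single transition state, with no minimum between them.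

Which way does charge move between the partners? Partner B has given up 0.10 e of charge at the transition state, and partner A has taken up 0.10 e of charge at the transition state. On the orbital side, the gap from the HOMO of partner B to the LUMO of partner A at B3LYP-D3(BJ)/def2-SVP, 4.1 eV, is smaller than the gap from the HOMO of partner A to the LUMO of partner B at B3LYP-D3(BJ)/def2-SVP, 5.6 eV.

What does it cost to bend each partner into its shape at the saddle point? The level is ωB97M-V/def2-TZVP//B3LYP-D3(BJ)/def2-SVP in the gas phase, the energies are given in free energy (low modes after Grimme, 1 atm) and a barrier is counted from the separated molecules, unless something else is named. For the two partners, the electronic distortion energy of partner B at B3LYP-D3(BJ)/def2-SVP in the gas phase, 10.9 kcal/mol, is smaller than that of partner A, 26.0 kcal/mol. Set against the attraction between them, the 26.0 kcal/mol of electronic energy to distort partner A, the 10.9 kcal/mol of electronic energy to distort partner B and the electronic interaction energy of -19.3 kcal/mol between them add up to the barrier of 17.6 kcal/mol in electronic energy above the separated molecules at B3LYP-D3(BJ)/def2-SVP in the gas phase.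

How high is the step in free energy? The calculation gives a 35.6 kcal/mol barrier in free energy (low modes after Grimme, 1 atm) above the separated molecules at ωB97M-V/def2-TZVP//B3LYP-D3(BJ)/def2-SVP in the gas phase. And where does the step end? Its end point lies at a -101.4 kcal/mol reaction energy in free energy (low modes after Grimme, 1 atm) between the separate, relaxed molecules of the two sides at ωB97M-V/def2-TZVP//B3LYP-D3(BJ)/def2-SVP in the gas phase.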